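The question: which bonds change in the step `[C:1]1(CCN(C1)c1ncc(-c2cc3nc(NC(NCC)=O)sc3c(c2)-c2ncccc2)cn1)C.[CH:8](C(OC)=O)=[CH2:6]>>c12c(-c3ccccn3)cc(-c3cnc(nc3)N3C[C@:1](C)(CC3)[CH2:6][CH:8]C(=O)OC)cc1nc(s2)NC(NCC)=O`, what do they measure at the transition state, and what does the step cost in energy?

The saturated ring of the substrate is five-membered, and its nitrogen is joined to a six-membered ring that holds two nitrogens. C1 belongs to the saturated ring: it bears a methyl group, has two ring methylene neighbours and carries the unpaired electron. In the methyl acrylate, C6 is a methylene end, bonded to C8 and to hydrogens, while C8 bears the ester group. In kind, the step is an attack of a carbon radical on an alkene that bears an acceptor group.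

As drawn, one bond forms: C1-C6 is the new bond, joining the ring carbon to the methylene end of the alkene. C6-C8 turns into a single bond. In the product, C1 has four carbon neighbours, and the unpaired electron stands on C8, next to the ester group.

How long is C1-C6 in the transition state, and what does C6-C8 measure there beside its value in the reactants? In the reactants the alkene has a C6-C8 length of 1.32 Å at the path's start. The transition state shows C1-C6 of length 2.28 Å in the transition structure and C6-C8 measuring 1.35 Å at the transition state. The product has C1-C6 at 1.56 Å at the product end and C6-C8 measuring 1.48 Å at the path's product end.

What remains is the energy, and here the measure is gas-phase free energy (298 K and 1 atm, low modes after Grimme), from the complex of the two partners. The structures and energies come from OrbMol v2, which is a neural network potential. How high is the climb to the transition state? The calculation yields a 6.2 kcal/mol barrier. Where does the step finish? The computed balance is a reaction energy that comes to -17.8 kcal/mol from one end of the path to the other. Only one starting arrangement and conformer of the partners was followed. The potential mimics ωB97M-V in def2-TZVPD.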